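Start with me at the reactant end of the path, where the two partners stand exactly as drawn. Here is the reaction, with the reacting atoms labelled: `C1CC1[N+:9](=[CH2:2])[O-:8].C[C:5]#[C:6]c1ccccc1Cl>>C[C:5]1=[C:6](c2ccccc2Cl)[CH2:2][N:9](C2CC2)[O:8]1`. As drawn, from left to right, this step is a 1,3-dipolar cycloaddition of a nitrone to an alkyne.

Read the left-hand side with me. In the first molecule, N9 carries a formal positive charge and has three neighbours: the methylene carbon C2, joined to it by a double bond; the oxygen O8, which carries a formal negative charge; and a cyclopropyl ring. In the second molecule, C5 and C6 are joined by a triple bond. C5 carries a methyl group, and C6 carries a phenyl ring with a chlorine on the carbon next to the point of attachment.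

Now read the right-hand side. Two bonds form, C2-C6 and O8-C5. In the drawn product, N9 and O8 stay joined, and C2, N9, O8, C5 and C6 make a ring of five atoms. C2-N9 drops to a single bond. C6-C5, a triple bond on the left, is a double bond on the right, with the methyl group still on C5 and the chlorinated phenyl ring still on C6. The formal charges on N9 and O8 are gone, and N9 keeps its cyclopropyl ring.

You have the structures, so now you want the path. For the numbers that are coming, here the level is B3LYP-D3(BJ)/def2-SVP in the gas phase, energies are told in electronic energy and a barrier is measured from the complex of the two partners, save where something else is named. As for the words, by bond order is meant the Wiberg bond order in the IAO basis, by charge the IAO charge. Along the path the bonds change in one stage.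

Keep your eye on two pairs of atoms, C2 with C6 and O8 with C5. Once 27% of the stretch of the path in which the bonds change lies behind, the electronic energy at B3LYP-D3(BJ)/def2-SVP in the gas phase has come to 13.9 kcal/mol above the complex of the two partners; C2-C6 measures 2.42 Å (bond order 0.15), O8-C5 measures 2.23 Å (0.17).

Where does the transition state lie? The transition state comes at 44% of the stretch of the path in which the bonds change.

How high does that point stand? The answer is a barrier of 16.5 kcal/mol at B3LYP-D3(BJ)/def2-SVP in the gas phase, in electronic energy, above the complex of the two partners. Beside it stands a barrier of 18.9 kcal/mol at ωB97M-V/def2-TZVP//B3LYP-D3(BJ)/def2-SVP in the gas phase, in electronic energy, above the complex of the two partners.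

How far have the two forming bonds come at the transition state? The two forming bonds have made 33% of their change in bond order at the transition state, on average: by that measure (under 40% early, over 60% late) it is early; where it lies on the way, in per cent of the stretch, is another measure.

Now look again at C2-C6 and O8-C5. Once 74% of the stretch of the path in which the bonds change lies behind, the electronic energy at B3LYP-D3(BJ)/def2-SVP in the gas phase has come to 0.9 kcal/mol above the complex of the two partners; C2-C6 measures 1.81 Å (bond order 0.76), O8-C5 measures 1.75 Å (0.72).

The point at 74% of that stretch is not the path's end: its energy stands 38.3 kcal/mol above the minimum at the product end of the path. The calculation gives a reaction energy of -37.4 kcal/mol at B3LYP-D3(BJ)/def2-SVP in the gas phase, in electronic energy, between the minima at the two ends of the path.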